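Take the drawing first and ask what sits on the reacting atoms: `[N-:1]=[N+:3]=[O:8].COC(=O)[C:4](NC(C)=O)=[CH2:2]>>COC(=O)[C@:4]1(NC(C)=O)[O:8][N:3]=[N:1][CH2:2]1`. The step drawn here, read from left to right, is a 1,3-dipolar cycloaddition of nitrous oxide to an alkene.

The two alkene carbons are not alike. C2 is a plain methylene end, with two hydrogens and its double bond to C4. C4 carries both substituents: a methyl ester group, attached through its carbonyl carbon, and an acetamide nitrogen, which holds one hydrogen and an acetyl group. Neither group is attached to C2.

The nitrous oxide is a chain of three atoms, with N1 at one end, N3 in the middle and O8 at the other end. As drawn, N1 bears the formal negative charge, N3 bears the formal positive charge and O8 bears no charge. N3 is double-bonded to each of its two neighbours.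

The two ends of the chain are the atoms that bond to the alkene. O8 goes to C4, the carbon with the ester and acetamide groups, and N1 goes to the methylene end, C2. Two bonds form: O8-C4 and N1-C2. C4-C2 drops to a single bond, and O8-N3 drops to a single bond. N1 and N3 are drawn with a double bond on both sides of the arrow. No bond to the ester group or to the acetamide nitrogen changes.

The product holds a new five-membered ring of C4, O8, N3, N1 and C2, with no formal charges left in it. C4 now bears four different groups and is drawn as one configuration.

The geometries come from B3LYP-D3(BJ)/def2-SVP; the barriers, electronic energies in the gas phase, count from the separated molecules. At B3LYP-D3(BJ)/def2-SVP this step's barrier is 21.2 kcal/mol, at ωB97M-V/def2-TZVP 28.3 kcal/mol: a move by +7.1 kcal/mol. That move has a median of +4.9 kcal/mol in its class (75 steps computed alike) and runs from +3.8 kcal/mol to +5.8 kcal/mol in eight of ten: this step lies over the upper end of that span. For a next step of this class computed alike: add the class's median to the barrier at B3LYP-D3(BJ)/def2-SVP and allow for 1.1 kcal/mol: so near the sum came to the barrier at ωB97M-V/def2-TZVP in eight of ten or more of these steps. On this step itself 21.2 kcal/mol with the median added gives 26.1 kcal/mol, 2.2 kcal/mol from the 28.3 kcal/mol at ωB97M-V/def2-TZVP: outside that allowance.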